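I start with what is drawn. One partner is `COc1ccc([N:9]=[N+:6]=[N-:5])cc1`, an azide. Its inner nitrogen N9 sits directly on a benzene ring, and that ring carries a methoxy group at the position opposite N9. N6 is the middle nitrogen and bears the formal positive charge. N5 is the outer nitrogen and bears the formal negative charge. The second partner is `C1[CH:8]=[CH:1]1`, a ring of three carbons. C8 and C1 share its double bond. Each of them carries one hydrogen, and both are tied to the same methylene carbon.

The product is `COc1ccc([N:9]2[N:6]=[N:5][C@H:1]3C[C@@H:8]23)cc1`. I read the changes off the two drawings. N9-C8 forms. N5-C1 forms. C8-C1 drops to a single bond, and so does N9-N6. N6-N5 is a double bond in both drawings, and I leave it alone. The formal charges on N6 and N5 are gone in the product. The small carbon ring stays closed and is now fused to a new ring of five atoms: N9, N6, N5, C1, C8. Those same five atoms form the ring at the transition state.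

Now my questions. How high does the energy go? Where on the path does the transition state lie? Do the two new bonds keep pace with each other? Does the path run in one stage or in several?

I fix my conventions before any number comes in. For energies, the level is B3LYP-D3(BJ)/def2-SVP in the gas phase and the energies are given in electronic energy, unless something else is named; a barrier is counted from the complex of the two partners. For the bonds, bond orders are Wiberg bond orders in the IAO basis and charges are IAO charges.

I walk from the reactant end. What I watch is the pair of nitrogen-carbon distances, one at each end of the azide, and the bond order that goes with each. In the calculation, at 24% of the stretch of the path in which the bonds change the electronic energy at B3LYP-D3(BJ)/def2-SVP in the gas phase is 13.2 kcal/mol above the complex of the two partners, with N9-C8 at 2.32 Å (bond order 0.17), N5-C1 at 2.35 Å (0.18).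

Next I look for the top. The search for the saddle point shows that the transition state lies at 33% of the stretch of the path in which the bonds change. There I put the two forming bonds side by side, and N5-C1 and N9-C8 are about equally far along at the transition state. I also ask how much of the bond change is done at that point, and judged by how far the bond changes have come, the transition state is early.

I move on, past the top, toward the product end. Again I watch the same two distances and their bond orders, and I note the energy beside them. The computed path shows that at 49% of the stretch of the path in which the bonds change the electronic energy at B3LYP-D3(BJ)/def2-SVP in the gas phase is 10.4 kcal/mol above the complex of the two partners, with N9-C8 at 2.08 Å (bond order 0.44), N5-C1 at 2.04 Å (0.51).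

Each new bond has a midpoint of its own change, and I want both. For the inner nitrogen, N9-C8 reaches half of its change at 54% of the stretch of the path in which the bonds change. For the outer nitrogen, N5-C1 reaches half of its change at 51% of that stretch.

That leaves the question of stages. Along the whole stretch, the path has a single stage.

Last, the height. The path's own top corresponds to a 14.0 kcal/mol barrier in electronic energy above the complex of the two partners at B3LYP-D3(BJ)/def2-SVP in the gas phase. A single-point energy on the same geometries yields an 18.2 kcal/mol barrier in electronic energy above the complex of the two partners at ωB97M-V/def2-TZVP//B3LYP-D3(BJ)/def2-SVP in the gas phase.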